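Which bonds have to be made and broken, and between which labelled atoms, in this reaction: `C[c:7]1[n:11][n:3][cH:5][n:4][n:2]1.CC(=O)N[CH:6]=[CH2:8]>>CC(=O)N[C@@H:6]1[C@H:5]2[N:3]=[N:11][C@:7](C)([N:2]=[N:4]2)[CH2:8]1`?

The step drawn here, read from left to right, is a Diels-Alder reaction of an azine with an alkene.

What are the two molecules? The azine `C[c:7]1[n:11][n:3][cH:5][n:4][n:2]1` is a six-membered ring of four nitrogens and two carbons. The ring runs C7, N11, N3, C5, N4, N2 and back to C7, so the two carbons stand opposite each other, with a pair of bonded nitrogens on each side: N11 and N3 on one, N2 and N4 on the other. C7 carries a methyl group and C5 carries a hydrogen. The alkene `[CH2:8]=[CH:6]NC(C)=O` has two carbons, C6 and C8. C6 carries a hydrogen and the nitrogen of an acetamide group, and that nitrogen keeps its own hydrogen. C8 is a methylene end.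

Which bonds are made? Two. C7-C8 forms between the ring carbon with the methyl group and the methylene end. C5-C6 forms between the ring carbon with the hydrogen and the alkene carbon with the acetamide group.

Which bonds are broken? None of them breaks outright: every pair of atoms joined in the reactants is still joined in the product. The other changes fall on bonds already present. C6-C8, a double bond in the alkene, drops to a single bond. In the azine ring, C7-N2, C7-N11, N4-C5 and N3-C5 drop to single bonds, while N2-N4 and N11-N3 rise to double bonds.

What is new in the product? The product `CC(=O)N[C@H:6]1[CH2:8][C@:7]2(C)[N:11]=[N:3][C@H:5]1[N:4]=[N:2]2` is a bicycle with C5 and C7 as its bridgeheads, linked by three bridges of two atoms each: N3 and N11, N2 and N4, C6 and C8. C7 now bears its methyl group, two nitrogens and C8; C5 bears its hydrogen, two nitrogens and C6.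

B3LYP-D3(BJ)/def2-SVP for energies, geometries and harmonic frequencies alike, ideal gases at 298.15 K and 1 atm each; in this class two molecules meet at the saddle point, and barriers count from the separated molecules.

Added here are the changes in zero-point energy and thermal enthalpy and the entropy term, which is minus the temperature times the change in entropy.

The barrier goes from 8.6 kcal/mol in electronic energy to 25.8 kcal/mol in free energy: by +17.2 kcal/mol.

The entropy term alone comes to +16.3 kcal/mol: at the saddle point two molecules move as one unit, and free motion has turned into vibration.

Four in five of 223 counted reactions of the class show a correction from +15.1 kcal/mol to +17.0 kcal/mol, median +16.0 kcal/mol; here it lies over that range.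

A margin of 1.0 kcal/mol around the electronic barrier plus 16.0 kcal/mol took in at least four in five of these reactions: keep it for a further reaction.

Here: 24.6 kcal/mol by the sum, 25.8 kcal/mol by the calculation: 1.2 kcal/mol apart, outside the margin.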